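`C/[CH:3]=[C:5](\O)[C:8](C)(C)[CH:4]=O`

Start with the ring of four reacting atoms at the saddle point, C3, C5, C8 and C4, in `C/[CH:3]=[C:5](\O)[C:8](C)(C)[CH:4]=O>>C[C@@H:3]([CH:4]=O)[C:5](O)=[C:8](C)C`. The bonds that change in this step: a carbon-carbon bond forms, a carbon-carbon bond breaks, a carbon-carbon single bond becomes a double bond and a carbon-carbon double bond becomes a single bond; the members of its class, steps that start from one molecule, drawn from two public data sets and recomputed here, share this pattern. For the class it counts which bonds change and which of them share an atom, nothing else in the molecule; no member has more than 10 non-hydrogen atoms.

The reactant is an open-chain enol that also carries an aldehyde group. C3 and C5 are the two ends of the enol double bond. C3 bears one hydrogen and a methyl group, and C5 bears the hydroxyl group; as drawn, that methyl group and that hydroxyl group stand cis across the double bond. C5 is joined by a single bond to C8, a carbon with four carbon neighbours: C5, two methyl groups and C4. C4 is the aldehyde carbon, with its hydrogen and its oxygen. C8-C4 breaks and C4-C3 forms in the same step, which hands the aldehyde group from C8 to C3. C5-C3 drops to a single bond and C8-C5 rises to a double bond. The product is an enol again: its new double bond has the hydroxyl group at C5 and both methyl groups at C8, and C3, a stereocentre as drawn, bears the aldehyde group, its methyl group, its hydrogen and C5.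

B3LYP-D3(BJ)/def2-SVP, gas phase, for energies, geometries and harmonic frequencies alike; in this class one molecule passes through the saddle point, and both barriers count from the minimum at the reactant end of the path. At absolute zero the vibrations still hold energy, the zero-point energy; its change up to the saddle point corrects the electronic barrier. With zero-point energy the barrier of this step reads 47.3 kcal/mol, in electronic energy 48.5 kcal/mol: they differ by the correction, -1.2 kcal/mol. Among 812 steps of this class the correction runs from -3.5 kcal/mol to -1.4 kcal/mol in four cases of five, with -2.6 kcal/mol as its median; the step told here lies over that range. An estimate for a further step of the class: its electronic barrier with 2.6 kcal/mol taken off, give or take 1.2 kcal/mol; at least four counted steps in five bear that out. 48.5 kcal/mol less 2.6 kcal/mol leaves 45.9 kcal/mol; computed: 47.3 kcal/mol; the gap, 1.4 kcal/mol, lies outside the margin.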